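Reading `CC[C:2](CC)=[C:3]=O.[CH:1]#[CH:5]>>CC[C:2]1(CC)[C:3](=O)[CH:1]=[CH:5]1` from left to right, two bonds have to be made, C2-C5 and C3-C1, while C2-C3 drops to a single bond and C1-C5 drops to a double bond. As drawn, from left to right, this step is a [2+2] cycloaddition of a ketene with an alkyne to a cyclobutenone. The left side holds two molecules: the ketene `CC[C:2](CC)=[C:3]=O`, whose C2 carries two ethyl groups and a double bond to C3, with C3 doubly bonded to the oxygen, and the alkyne `[CH:1]#[CH:5]`, acetylene itself, with one hydrogen on each of C1 and C5. The right side holds one molecule, the cyclobutenone `CC[C:2]1(CC)[C:3](=O)[CH:1]=[CH:5]1`, with a ring of four carbons. Within that ring the carbonyl carbon C3 stands between C2 and C1, C5 closes the ring to C2, and the two ethyl groups share C2, which has no hydrogen. The energies are electronic, in the gas phase; the two levels differ in how the energy is computed, not in the structures: the geometries are those of B3LYP-D3(BJ)/def2-SVP; reaction energies are differences between the separate, relaxed molecules of the two sides. For this step the calculation gives a reaction energy of -40.5 kcal/mol at B3LYP/def2-SVP and of -46.1 kcal/mol at B3LYP-D3(BJ)/def2-SVP: a shift of -5.6 kcal/mol. Within the class, over 76 counted steps, the median shift is -5.5 kcal/mol and eight of ten fall between -7.5 kcal/mol and -4.1 kcal/mol; this step, one of those counted, lies inside that span. Given a further step of the class, the reaction energy at B3LYP-D3(BJ)/def2-SVP is estimated as the one at B3LYP/def2-SVP less 5.5 kcal/mol, allowing 2.0 kcal/mol, that span's farthest reach from its median; what the margin covers is the shift's spread among the counted steps, not the error of either level. For this step the rule yields -40.5 kcal/mol less 5.5 kcal/mol, that is -46.0 kcal/mol; at B3LYP-D3(BJ)/def2-SVP the calculation gives -46.1 kcal/mol, a gap of 0.1 kcal/mol, inside the margin.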